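The bonds that change are read off `O=[S:8]1(=O)[CH2:4][CH:2]=[CH:7][C@H:1]1c1c(F)c(F)c(F)c(F)c1F>>O=[S:8]=O.Fc1c(F)c(F)c(/[CH:1]=[CH:7]/[CH:2]=[CH2:4])c(F)c1F`. As drawn, from left to right, this step is a cheletropic loss of sulfur dioxide from a 3-sulfolene to a diene. C4-S8 breaks. C1-S8 breaks. C4-C2 rises to a double bond. C7-C1 rises to a double bond. C2-C7 drops to a single bond. The reactant is a five-membered ring made up of S8, C4, C2, C7 and C1. S8 is the sulfur atom of this ring: it carries two oxygen atoms, each drawn with a double bond, and its two remaining bonds run to carbon, one to C4 and one to C1. These two carbon neighbours of S8 differ. C4 is a methylene carbon, with two hydrogens and no other substituent. C1 bears one hydrogen and a pentafluorophenyl group, a benzene ring with fluorine on all five positions open to it, and C1 is the one stereocentre of the molecule, drawn with a defined configuration. C2 and C7 each carry one hydrogen and share the one carbon-carbon double bond of the five-membered ring; C2 is joined to C4, and C7 is joined to C1. Both oxygen atoms stay on S8 throughout, and the pentafluorophenyl group stays on C1. Two molecules result. One is sulfur dioxide, in which S8 bears its two oxygen atoms and has lost both bonds to carbon. The other is an open chain of four carbons with a methylene end at C4 and the pentafluorophenyl group at the opposite end, on C1, which now bears a double bond and is a stereocentre no longer; that new double bond is drawn trans. B3LYP-D3(BJ)/def2-SVP for energies, geometries and harmonic frequencies alike, an ideal gas at 298.15 K and 1 atm; in this class one molecule passes through the saddle point, and barriers count from the reactant at its lowest located minimum. From electronic to Gibbs free energy a barrier adds three changes: zero-point energy, thermal enthalpy, and entropy times minus the temperature. This reaction's barrier: 16.8 kcal/mol in electronic energy, 13.5 kcal/mol in free energy; the correction is -3.3 kcal/mol. One molecule keeps its translation and nearly all its rotation: the entropy term alone comes to -1.9 kcal/mol. In the 488 reactions counted for this class the median correction is -2.6 kcal/mol, four in five from -3.3 kcal/mol to -1.8 kcal/mol; here it lies at the lower end of that range. For a further reaction of the class: its electronic barrier less 2.6 kcal/mol, margin 0.8 kcal/mol: enough in at least four of five counted reactions. 16.8 kcal/mol less 2.6 kcal/mol leaves 14.2 kcal/mol; computed: 13.5 kcal/mol; the gap, 0.7 kcal/mol, lies inside the margin. With the geometries unchanged, a better level, ωB97M-V/def2-TZVP, gives this step an electronic barrier of 30.4 kcal/mol.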